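`CC(C)O[C:5](=[O:6])[CH:9]=[C:1]=[O:2].C[C:4](CC(F)(F)F)=[O:8]`

O6-C4 and C1-O8 are the two bonds to be made in `CC(C)O[C:5](=[O:6])[CH:9]=[C:1]=[O:2].C[C:4](CC(F)(F)F)=[O:8]>>CC(C)O[C:5]1=[CH:9][C:1](=[O:2])[O:8][C@@:4](C)(CC(F)(F)F)[O:6]1`, and no bond breaks as drawn. As drawn, from left to right, this step is a [4+2] cycloaddition of an alpha-oxoketene with a carbonyl compound to a 1,3-dioxin-4-one. The oxoketene `CC(C)O[C:5](=[O:6])[CH:9]=[C:1]=[O:2]` supplies a chain of four reacting atoms: O6, C5, C9 and C1. C5 is the ester carbon; it is doubly bonded to O6, bears an isopropoxy group and is singly bonded to C9. C9 carries one hydrogen and is doubly bonded to C1, the central carbon of the ketene unit, and C1 is doubly bonded to O2. The ketone `C[C:4](CC(F)(F)F)=[O:8]` supplies two reacting atoms, C4 and O8, joined by a double bond. C4 also bears a methyl group and a methylene group that carries a trifluoromethyl group. The ester oxygen O6 bonds to the ketone carbon C4 through the new bond O6-C4, and the ketene carbon C1 bonds to the ketone oxygen O8 through the new bond C1-O8. C4-O8 drops to a single bond, as do O6-C5 and C9-C1, while C5-C9 rises to a double bond. C1 and O2 are drawn doubly bonded on both sides of the arrow. The product `CC(C)O[C:5]1=[CH:9][C:1](=[O:2])[O:8][C@@:4](C)(CC(F)(F)F)[O:6]1` has a new six-membered ring made of O6, C4, O8, C1, C9 and C5. In this ring C4 now bears two oxygens, O6 and O8, beside its methyl and methylene groups, and it is drawn as a stereocentre of one configuration. C5 now bears O6, the isopropoxy group and the double bond to C9, and C1 bears O8, C9 and O2.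

On geometries from B3LYP-D3(BJ)/def2-SVP throughout: electronic energies in the gas phase, with barriers from the complex of the two partners. The two molecules first bind to a complex that lies 9.2 kcal/mol below them at B3LYP-D3(BJ)/def2-SVP; from the separated molecules the saddle point stands at 0.0 kcal/mol: the barriers here count from the complex, where the climb starts. The depth of the complex is no sharp number here: in a double-zeta basis close partners borrow each other's basis functions, and that lowers both the complex and the transition state by a few kcal/mol against the separated molecules. 9.2 kcal/mol at B3LYP-D3(BJ)/def2-SVP, 12.8 kcal/mol at ωB97M-V/def2-TZVP: this step's barrier moves by +3.6 kcal/mol between the two. Among the 248 steps of its class computed alike the median move is +3.2 kcal/mol; between +2.1 kcal/mol and +3.8 kcal/mol lie eight of ten: this step lies inside that span. In eight of ten or more of these steps the class's median, added to the barrier at B3LYP-D3(BJ)/def2-SVP, gave the barrier at ωB97M-V/def2-TZVP to within 1.1 kcal/mol: on a next step of the class computed alike allow for that much. For this step too the sum came within the allowance: 12.4 kcal/mol, 0.4 kcal/mol from its barrier at ωB97M-V/def2-TZVP; with nothing added the two barriers lie 3.6 kcal/mol apart; this step is one of the 248 steps counted.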